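I start from the bonds, and for that I write the step down: `CC(C)[N:6]=[N+:5]=[N-:4].C/[CH:1]=[CH:7]\[N+](=O)[O-]>>CC(C)[N:6]1[N:5]=[N:4][C@H:1](C)[C@@H:7]1[N+](=O)[O-]`. Two bonds have to form, N6-C7 and N4-C1. No bond breaks as drawn. N6 carries the isopropyl group. N4 is the terminal nitrogen, and N5 lies between N6 and N4. C7 carries the nitro group, and C1 carries the methyl group. C7-C1 drops to a single bond. N6-N5 drops to a single bond. The product holds a ring of five atoms, with three nitrogens and two carbons.

The step drawn here, read from left to right, is a 1,3-dipolar cycloaddition of an azide to an alkene.

Now my questions. How high is the climb from the two separated molecules to the saddle point? Is that one number or several? What happens to it when I change the kind of energy? What happens when I keep the geometries and change the level?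

I need an energy now. The level is ωB97M-V/def2-TZVP//B3LYP-D3(BJ)/def2-SVP in the gas phase and the energies are given in electronic energy, unless something else is named; a barrier is counted from the separated molecules. I begin with the bare climb, and the calculation finds a barrier in electronic energy above the separated molecules at ωB97M-V/def2-TZVP//B3LYP-D3(BJ)/def2-SVP in the gas phase that comes to 17.7 kcal/mol. That is my reference.

Next I walk through the kinds of energy, one at a time. The vibrational ground state goes in, and I arrive at a barrier in electronic energy with zero-point energy above the separated molecules at ωB97M-V/def2-TZVP//B3LYP-D3(BJ)/def2-SVP in the gas phase that comes to 19.2 kcal/mol.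

The enthalpy of activation is the difference in enthalpy between the saddle point and the separated molecules. For this step I write down a barrier in enthalpy above the separated molecules at ωB97M-V/def2-TZVP//B3LYP-D3(BJ)/def2-SVP in the gas phase that comes to 18.5 kcal/mol.

Free energy is my next stop. Here I arrive at a barrier in free energy (harmonic, 1 atm) above the separated molecules at ωB97M-V/def2-TZVP//B3LYP-D3(BJ)/def2-SVP in the gas phase that comes to 33.2 kcal/mol. I repeat that move at the level of the geometries. Going from electronic energy to free energy (harmonic, 1 atm) at B3LYP-D3(BJ)/def2-SVP in the gas phase raises the barrier, counted from the separated molecules, by 15.5 kcal/mol.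

Then the low modes. Their treatment gives me a barrier in free energy (low modes after Grimme, 1 atm) above the separated molecules at ωB97M-V/def2-TZVP//B3LYP-D3(BJ)/def2-SVP in the gas phase that comes to 33.2 kcal/mol.

The standard state is the last thing I change in this series. I take the harmonic case again and note a barrier in free energy (harmonic, 1 M) above the separated molecules at ωB97M-V/def2-TZVP//B3LYP-D3(BJ)/def2-SVP in the gas phase that comes to 31.3 kcal/mol. The other treatment of the low modes gives a barrier in free energy (low modes after Grimme, 1 M) above the separated molecules at ωB97M-V/def2-TZVP//B3LYP-D3(BJ)/def2-SVP in the gas phase that comes to 31.3 kcal/mol.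

Now I hold the structures still and change only the method. With the saddle point and the minima on both sides kept as optimised at B3LYP-D3(BJ)/def2-SVP, the barrier in electronic energy above the separated molecules in the gas phase comes to 10.7 kcal/mol at B3LYP-D3(BJ)/def2-SVP, 19.8 kcal/mol at M06-2X/def2-TZVP, 10.0 kcal/mol at PBE0-D3(BJ)/def2-SVP and 17.7 kcal/mol at ωB97M-V/def2-TZVP. I take each new level against the one that made the geometries. Going from B3LYP-D3(BJ)/def2-SVP to M06-2X/def2-TZVP//B3LYP-D3(BJ)/def2-SVP, in electronic energy in the gas phase, raises the barrier, counted from the separated molecules, by 9.1 kcal/mol. Going from B3LYP-D3(BJ)/def2-SVP to PBE0-D3(BJ)/def2-SVP//B3LYP-D3(BJ)/def2-SVP, in electronic energy in the gas phase, moves the barrier, counted from the separated molecules, by 0.7 kcal/mol, which counts as about the same.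

Where does the step lead? The step has a -28.0 kcal/mol reaction energy in electronic energy between the minima at the two ends of the path at ωB97M-V/def2-TZVP//B3LYP-D3(BJ)/def2-SVP in the gas phase. I find a -21.5 kcal/mol reaction energy in electronic energy between the minima at the two ends of the path at B3LYP-D3(BJ)/def2-SVP in the gas phase.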